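Problem: for the step `C[O:7][CH:3]1C[CH2:6]1>>C[O+:7]=[C-:3]C[CH3:6]`, treated at B3LYP/def2-SVP on geometries from B3LYP-D3(BJ)/def2-SVP in the gas phase, what is the barrier as electronic energy, counted from the minimum at the reactant end of the path? How long is each forming or breaking bond at the transition state?

Solution. The reactant `C[O:7][CH:3]1C[CH2:6]1` is a three-membered carbon ring whose carbon C3 bears a methoxy group and the hydrogen H3. In the product `[CH3:6]C[C-:3]=[O+:7]C` the ring is open. C3-C6 breaks, C3-H3 breaks and C6-H3 forms, so H3 moves from C3 to its ring neighbour C6, and C3 is left with two substituents. The three reacting atoms C3, H3 and C6 make up a three-membered ring at the transition state.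

From the structures the forecaster read the step as the reverse of a carbene insertion that closes the ring. It reasoned that the barrier should equal a large energy cost of making the carbene plus the barrier of that reverse insertion. It expected the ring bond to be stretched a long way at the saddle point, with the hydrogen roughly midway and its old bond already lengthened.

On the energy, the blind forecast of 62.0 kcal/mol for the barrier in electronic energy above the minimum at the reactant end of the path at B3LYP/def2-SVP//B3LYP-D3(BJ)/def2-SVP in the gas phase came out 3.8 kcal/mol too high. On the departing hydrogen, the blind forecast of 1.35 Å for C3-H3 at the transition state came out 0.04 Å too long, which counts as a hit. On the ring bond, the forecast of 2.15 Å for C3-C6 came out 0.22 Å too long. At this level the new bond appears as C6-H3 measuring 1.39 Å.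

To sum up, the barrier is 58.2 kcal/mol in electronic energy, counted from the reactant, at B3LYP/def2-SVP in the gas phase. At the saddle point C6-H3 is 1.39 Å, C3-H3 is 1.31 Å and C3-C6 is 1.93 Å.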